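`FC(F)(F)[c:6]1[n:4][n:8][n:1](C2CC2)[n:3]1`

A trifluoromethyl group sits on C6 and a cyclopropyl group on N1 in `FC(F)(F)[c:6]1[n:4][n:8][n:1](C2CC2)[n:3]1>>FC(F)(F)[C:6]#[N+:3][N-:1]C1CC1.[N:4]#[N:8]`. The step drawn here, read from left to right, is a loss of dinitrogen from a 2-substituted tetrazole to a nitrile imine. The reactant is a five-membered ring of one carbon and four nitrogens, in the ring sequence C6, N4, N8, N1, N3 and back to C6. N3 sits between the two substituted ring atoms, C6 and N1. Two bonds break: C6-N4 and N1-N8. N4 and N8 are then free of the ring and make up the dinitrogen, drawn with N8-N4 as a triple bond. The other product is the open chain C6, N3, N1, capped at one end by the trifluoromethyl group and at the other by the cyclopropyl group. C6-N3 is drawn as a triple bond in that chain, N3 carries a formal positive charge and N1 a formal negative charge. No bond forms between atoms that were apart in the reactant.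

The level is B3LYP-D3(BJ)/def2-SVP throughout, and the kind of energy is electronic; the structures are the gas-phase ones throughout, and a solvent model is laid on them in single-point calculations; every barrier is taken from the reactant at its lowest located minimum. This step's barrier stands at 43.9 kcal/mol in the gas phase and at 45.6 kcal/mol in a conductor-like polarizable continuum model of toluene; that makes a shift of +1.7 kcal/mol. In the class as counted, 274 steps, this change of medium moves the barrier by +1.7 kcal/mol in the median; +0.6 kcal/mol to +2.0 kcal/mol covers eight of ten steps; this step, itself counted, lies within that span. When a further step of the class is taken up, add 1.7 kcal/mol to the value in the gas phase, and the result estimates that step's barrier in the conductor-like model of toluene; the margin that goes with the estimate is 1.1 kcal/mol (so far does the span reach from its median); the margin is as wide as the shift scatters in the class and says nothing of a model's accuracy; more than half of the median shift is margin here (1.1 kcal/mol of 1.7 kcal/mol): the direction carries to a further step, the size much less so. Put to this step, the rule gives 43.9 kcal/mol plus 1.7 kcal/mol, or 45.6 kcal/mol: to the tenth the barrier computed in the conductor-like model of toluene; with nothing added the gap would be 1.7 kcal/mol.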